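`C[CH-:1][NH+:8]=[CH2:5].N[CH:2]=O`

C1-C2 has to form, C5-H2 has to form, and C2-H2 has to break, all in this one step. Start with the structures. In `[CH2:5]=[NH+:8][CH-:1]C`, C1 is the negatively charged carbon: it carries a methyl group and a hydrogen and is bonded to N8, which holds the positive charge and a double bond to C5. In `N[CH:2]=O`, C2 carries an amino group, a doubly bonded oxygen and H2. So H2 has to change carbon, from C2 to C5. In `[CH3:5][NH:8][CH:1](C)[C:2](N)=O`, C5 is a methyl group on N8, and C1 is bonded to N8, to its methyl group and to C2, which still has its oxygen and amino group.

The saddle point and the minima on both sides were optimised at B3LYP-D3(BJ)/def2-SVP in gas phase. Every other level here is a single point on those geometries. Two questions are open. How high does this saddle point stand above the two separated molecules? And how far does that number differ from level to level on the same geometries?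

What follows is electronic energy at B3LYP-D3(BJ)/def2-SVP in the gas phase wherever nothing else is named, with each barrier counted from the separated molecules. For the optimised structures, the calculation finds a barrier of 14.3 kcal/mol in electronic energy above the separated molecules at B3LYP-D3(BJ)/def2-SVP in the gas phase.

Next comes B3LYP/def2-SVP, as a single point. This level has a barrier of 19.7 kcal/mol in electronic energy above the separated molecules at B3LYP/def2-SVP//B3LYP-D3(BJ)/def2-SVP in the gas phase. Going from B3LYP-D3(BJ)/def2-SVP to B3LYP/def2-SVP//B3LYP-D3(BJ)/def2-SVP, in electronic energy in the gas phase, raises the barrier, counted from the separated molecules, by 5.4 kcal/mol.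

Then M06-2X/def2-TZVP, again as a single point. Here the step comes out with a barrier of 18.0 kcal/mol in electronic energy above the separated molecules at M06-2X/def2-TZVP//B3LYP-D3(BJ)/def2-SVP in the gas phase. Going from B3LYP-D3(BJ)/def2-SVP to M06-2X/def2-TZVP//B3LYP-D3(BJ)/def2-SVP, in electronic energy in the gas phase, raises the barrier, counted from the separated molecules, by 3.7 kcal/mol.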